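`N#C[C:3]1=[C:10](C#N)[C@@:1]2(c3ccncc3)[CH:2]=[CH:9][C@@H:8]1[CH2:7][CH2:5]2`

Notes for later, so I can rebuild this step from the drawing. Start with the substituents. The bridgehead C1 carries a pyridyl ring, and the other bridgehead, C8, carries a single hydrogen. Next to C1 sits C10, next to C8 sits C3, and each of these two carries a cyano group; they share the double bond C10-C3. The other double bond, C9-C2, carries hydrogens alone. The two-carbon bridge has no substituent at all: C5 hangs on C1, C7 hangs on C8.

The step as drawn: `N#C[C:3]1=[C:10](C#N)[C@@:1]2(c3ccncc3)[CH:2]=[CH:9][C@@H:8]1[CH2:7][CH2:5]2>>N#C[c:3]1[c:10](C#N)[c:1](-c2ccncc2)[cH:2][cH:9][cH:8]1.[CH2:7]=[CH2:5]`.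

The step drawn here, read from left to right, is a retro-Diels-Alder loss of an alkene from a bicyclooctadiene to an arene.

Two bonds break, C1-C5 and C8-C7. C7-C5 rises to a double bond and leaves as the alkene, and the ring carbons C1, C2, C9, C8, C3 and C10 end up in the arene.

The forecaster reasoned that breaking two single bonds at once should make for a hard climb. It expected the new arene ring and the two cyano groups to ease that climb. The forecaster judged that one new double bond plus the arene ring should outweigh the two lost single bonds, and it expected the step to end below the reactant.

Time to put energies on this. What follows is electronic energy at ωB97M-V/def2-TZVP on geometries from B3LYP-D3(BJ)/def2-SVP in the gas phase wherever nothing else is named, with each barrier counted from the reactant at its lowest located minimum. The saddle point comes out at a barrier of 35.3 kcal/mol in electronic energy above the reactant at its lowest located minimum at ωB97M-V/def2-TZVP//B3LYP-D3(BJ)/def2-SVP in the gas phase. The blind forecast of 31.0 kcal/mol for the barrier in electronic energy above the reactant at its lowest located minimum at ωB97M-V/def2-TZVP//B3LYP-D3(BJ)/def2-SVP in the gas phase came out 4.3 kcal/mol too low.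

Now the same saddle point in other kinds of energy. Next up is a barrier of 32.6 kcal/mol in electronic energy with zero-point energy above the reactant at its lowest located minimum at ωB97M-V/def2-TZVP//B3LYP-D3(BJ)/def2-SVP in the gas phase. Then comes a barrier of 33.0 kcal/mol in enthalpy above the reactant at its lowest located minimum at ωB97M-V/def2-TZVP//B3LYP-D3(BJ)/def2-SVP in the gas phase. The free energy of activation is the free-energy difference between the saddle point and the reactant, the quantity that enters the rate of the step. The first free-energy figure is a barrier of 32.3 kcal/mol in free energy (harmonic, 1 atm) above the reactant at its lowest located minimum at ωB97M-V/def2-TZVP//B3LYP-D3(BJ)/def2-SVP in the gas phase. The low modes get their own treatment in a barrier of 32.3 kcal/mol in free energy (low modes after Grimme, 1 atm) above the reactant at its lowest located minimum at ωB97M-V/def2-TZVP//B3LYP-D3(BJ)/def2-SVP in the gas phase. Changing the standard state brings a barrier of 32.3 kcal/mol in free energy (harmonic, 1 M) above the reactant at its lowest located minimum at ωB97M-V/def2-TZVP//B3LYP-D3(BJ)/def2-SVP in the gas phase and a barrier of 32.3 kcal/mol in free energy (low modes after Grimme, 1 M) above the reactant at its lowest located minimum at ωB97M-V/def2-TZVP//B3LYP-D3(BJ)/def2-SVP in the gas phase.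

Now the level, on the same geometries. With the saddle point and the minima on both sides kept as optimised at B3LYP-D3(BJ)/def2-SVP, the barrier in electronic energy above the reactant at its lowest located minimum in the gas phase comes to 28.4 kcal/mol at B3LYP-D3(BJ)/def2-SVP, 29.0 kcal/mol at B3LYP/6-31G(d), 25.9 kcal/mol at B3LYP-D3(BJ)/def2-TZVP, 35.3 kcal/mol at ωB97X-D/def2-TZVP and 35.3 kcal/mol at ωB97M-V/def2-TZVP. Shift by shift, set against B3LYP-D3(BJ)/def2-SVP, B3LYP/6-31G(d)//B3LYP-D3(BJ)/def2-SVP moves the barrier, counted from the reactant at its lowest located minimum, by 0.6 kcal/mol, which counts as about the same, both in electronic energy in the gas phase. Then set against B3LYP-D3(BJ)/def2-SVP, B3LYP-D3(BJ)/def2-TZVP//B3LYP-D3(BJ)/def2-SVP lowers the barrier, counted from the reactant at its lowest located minimum, by 2.5 kcal/mol, both in electronic energy in the gas phase. And finally, set against B3LYP-D3(BJ)/def2-SVP, ωB97X-D/def2-TZVP//B3LYP-D3(BJ)/def2-SVP raises the barrier, counted from the reactant at its lowest located minimum, by 6.9 kcal/mol, both in electronic energy in the gas phase.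

Where does the step lead? It has a reaction energy of -4.8 kcal/mol in electronic energy between the minima at the two ends of the path at B3LYP-D3(BJ)/def2-SVP in the gas phase. It also has a reaction energy of 0.0 kcal/mol in electronic energy between the minima at the two ends of the path at ωB97M-V/def2-TZVP//B3LYP-D3(BJ)/def2-SVP in the gas phase. Beside these stands a reaction energy of 3.7 kcal/mol in electronic energy between the separate, relaxed molecules of the two sides at ωB97M-V/def2-TZVP//B3LYP-D3(BJ)/def2-SVP in the gas phase. The blind forecast of -12.0 kcal/mol for the reaction energy in electronic energy between the separate, relaxed molecules of the two sides at ωB97M-V/def2-TZVP//B3LYP-D3(BJ)/def2-SVP in the gas phase came out 15.7 kcal/mol too low.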